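Two bonds have to be made in `CC(=O)[C:8]#[N+:7][O-:3].C[C:5](c1ncco1)=[O:1]>>CC(=O)[C:8]1=[N:7][O:3][C@@:5](C)(c2ncco2)[O:1]1`: C8-O1 and O3-C5. The step drawn here, read from left to right, is a 1,3-dipolar cycloaddition of a nitrile oxide to a carbonyl group. In the first molecule, C8 carries an acetyl group and is triple-bonded to N7. N7 bears a formal positive charge and is joined to O3, which bears a formal negative charge. The second molecule is a ketone: its carbonyl carbon C5 is double-bonded to O1 and carries a methyl group and an oxazole ring, attached through the ring carbon that lies between the ring nitrogen and the ring oxygen. The new bonds join the C8 and O3 ends of the first molecule to the O1 and C5 ends of the carbonyl group. O1-C5 drops to a single bond, and C8-N7 is drawn as a double bond in the product. That product is a five-membered ring running C8, N7, O3, C5, O1, with no formal charges. C5 is a stereocentre there, drawn with one configuration and bearing O1, O3, the methyl group and the oxazole ring. Every barrier is taken from the separated molecules; the barriers told here are electronic energies, all at B3LYP-D3(BJ)/def2-SVP; nothing was optimised in a solvent model: the gas-phase geometries are kept, and the energy in such a model is computed on them as they are. The barrier of this step is 7.8 kcal/mol in the gas phase, 9.8 kcal/mol in a conductor-like polarizable continuum model of toluene, and the shift is +2.0 kcal/mol. Across the 72 steps counted in this class, the barrier shifts by a median of +1.5 kcal/mol, in eight of ten steps by +1.2 kcal/mol to +1.9 kcal/mol; this step belongs to those counted and lies above that span. When a further step of the class is taken up, the estimate of the barrier in the conductor-like model of toluene is the value in the gas phase plus 1.5 kcal/mol; the margin that goes with the estimate is 0.4 kcal/mol, the span's greatest distance from the median; no error of a continuum model is in that margin, only the spread of the shift. On the present step 7.8 kcal/mol plus 1.5 kcal/mol comes out at 9.3 kcal/mol; the calculation in the conductor-like model of toluene gives 9.8 kcal/mol; the gap, 0.5 kcal/mol, lies outside the margin; with nothing added the gap would be 2.0 kcal/mol.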